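Which groups sit on the reacting atoms? One end of the azide carries a benzene ring, and the carbon of the cyano group carries a trifluoromethyl group. The reaction as drawn is `O=[N+]([O-])c1cccc([N:3]=[N+:4]=[N-:1])c1.FC(F)(F)[C:9]#[N:8]>>O=[N+]([O-])c1cccc(-[n:3]2[n:4][n:1][n:8][c:9]2C(F)(F)F)c1`.

As drawn, from left to right, this step is a 1,3-dipolar cycloaddition of an organic azide to a cyano group.

What is each molecule? The first, `O=[N+]([O-])c1cccc([N:3]=[N+:4]=[N-:1])c1`, is an aryl azide: a chain of three nitrogens, N3, N4 and N1, joined by two double bonds, with a formal plus charge on the central N4 and a formal minus charge on the terminal N1. N3 is the nitrogen bound to the benzene ring. That ring also holds a nitro group, with one ring carbon between the two substituted positions. The second, `FC(F)(F)[C:9]#[N:8]`, is a nitrile: C9 and N8 share a triple bond, C9 holds the trifluoromethyl group, and N8 stands at the end of the molecule.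

Which bonds have to form? Two do. N3-C9 forms between the aryl-bearing nitrogen of the azide and the cyano carbon. N1-N8 forms between the terminal nitrogen of the azide and the cyano nitrogen.

What is new in the product? `O=[N+]([O-])c1cccc(-[n:3]2[n:4][n:1][n:8][c:9]2C(F)(F)F)c1` contains a five-membered ring of four nitrogens and one carbon, in the order N3, N4, N1, N8, C9. N3 now bears the aryl group and two ring bonds, C9 the trifluoromethyl group and two ring bonds, and N1 and N8 bear ring bonds alone. The formal charges of the azide chain are gone from the drawing.

In this class two molecules meet at the saddle point; its barriers here are measured from the separated molecules, at B3LYP-D3(BJ)/def2-SVP, gas phase, on that level's own geometries and harmonic frequencies. To the electronic barrier is added the change in zero-point energy, the energy that a molecule's vibrations keep even at absolute zero. The electronic barrier of this step, 16.4 kcal/mol, becomes 17.2 kcal/mol with zero-point energy: the correction amounts to +0.8 kcal/mol. Among 31 steps of this class the correction runs from +0.7 kcal/mol to +1.1 kcal/mol in four cases of five, with +0.9 kcal/mol as its median; the step told here lies inside that range. Add 0.9 kcal/mol to a further step's electronic barrier to estimate its barrier with zero-point energy; of the class's counted steps at least four in five lay within the margin, 0.2 kcal/mol. Applied here the rule yields 17.3 kcal/mol, the calculation 17.2 kcal/mol; that leaves 0.1 kcal/mol, which is inside the margin.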